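Bromo member: `C[C:3]#[N+:1][O-:9].O=C1CC[CH:4]=[C:6]1Br>>C[C:3]1=[N:1][O:9][C@@:6]2(Br)C(=O)CC[C@@H:4]12`

Methoxy member: `C[C:3]#[N+:1][O-:9].CO[C:6]1=[CH:4]CCC1=O>>CO[C@@:6]12C(=O)CC[C@@H:4]1[C:3](C)=[N:1][O:9]2`

The two reactions shown share their class: either one, taken from left to right as drawn, is a 1,3-dipolar cycloaddition of a nitrile oxide to an alkene.

Single change: the bromine on C6 in the bromo member is a methoxy group, bound through its oxygen, in the methoxy member. Left-hand side, both members: two separate molecules. One is the nitrile oxide, with a methyl group on C3, C3 triple-bonded to N1, and N1 bonded to O9; formal plus on N1, formal minus on O9. The other is a five-membered ring ketone whose ring double bond is C4-C6, with C6 bonded to the carbonyl carbon and C4 carrying one hydrogen. Right-hand side, both members: one molecule, two five-membered rings sharing C4-C6. The new ring runs C3, N1, O9, C6, C4; the formal charges are gone. Two bonds form: C3-C4 and O9-C6. C4-C6 drops to a single bond. C3-N1 is drawn triple on the left and double on the right. No bond breaks outright. The changed group sits on C6 on both sides, directly on an atom whose bonds change: on the left on an alkene carbon, at one end of C4-C6; on the right on a saturated carbon that also carries O9.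

Reaction energies are ranked with their signs, the more negative being the lower, and not ranked at 1.0 kcal/mol or less apart; the same structures, those optimised at B3LYP-D3(BJ)/def2-SVP, are used at both levels; for both members the reaction energy is taken between the separate, relaxed molecules of the two sides, right-hand side less left-hand side; what is compared throughout is the electronic reaction energy in the gas phase.

Taken at B3LYP-D3(BJ)/def2-SVP, the reaction energy is -36.4 kcal/mol in the bromo member's case and -39.0 kcal/mol in the methoxy member's, so that the methoxy member lies 2.6 kcal/mol lower.

At ωB97M-V/def2-TZVP, -43.2 kcal/mol is computed as the reaction energy of the bromo member, -45.8 kcal/mol as that of the methoxy member; the difference comes to 2.6 kcal/mol, and the lower value belongs to the methoxy member.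

The difference, the methoxy member's reaction energy less the bromo member's, is itself a reaction energy: that of a formal exchange, the methoxy member's reaction run forwards and the bromo member's run backwards.

From B3LYP-D3(BJ)/def2-SVP to ωB97M-V/def2-TZVP, -6.8 kcal/mol is the shift of the bromo member's reaction energy and -6.8 kcal/mol that of the methoxy member's: the difference stays at -2.6 kcal/mol, the same to the tenth.

The count for this class covers 865 pairs built from 961 reactions: the median sizes are 7.1 kcal/mol for the shift of a reaction energy and 0.5 kcal/mol for the change of a difference; in eight pairs out of ten the change stays at 1.1 kcal/mol or less; 624 pairs can be ranked at B3LYP-D3(BJ)/def2-SVP, and at ωB97M-V/def2-TZVP the ranking is unchanged in 542, reversed in none and lost, as too close, in 82; that count includes this pair.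

For a pair of the class that was not counted, the difference at ωB97M-V/def2-TZVP can be put equal to the one at B3LYP-D3(BJ)/def2-SVP, a rule that is off by 1.1 kcal/mol or less eight times out of ten; the lower member stays the lower in 542 of 624 pairs that can be ranked; one reaction energy alone shifts by 7.1 kcal/mol in the median, at least double the 0.5 kcal/mol of a difference; the 1.1 kcal/mol reflects how the differences scatter, not how accurate either level is.

In this pair the difference is the same to the tenth at both settings, within the rule's 1.1 kcal/mol; the ranking is the same both times: the methoxy member lies lower at B3LYP-D3(BJ)/def2-SVP and at ωB97M-V/def2-TZVP.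

How often such an estimate holds was counted on some computed cases of the class; for further cases it may hold less often.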